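A: The forecaster saw the structures and the bonds that change, and it saw no number of the calculation. Here is the step: `C(CC[CH2:2][Br:5])[N:1](Cc1ccc(C(NO)=O)cc1)Cc1n(nnn1)C(C)(C)C>>ONC(c1ccc(C[N+:1]2(Cc3n(C(C)(C)C)nnn3)CCC[CH2:2]2)cc1)=O.[Br-:5]`

B: What can one read off that drawing?

A: The drawing shows a cyclisation in which an amine displaces bromide from its own chain. N1-C2 forms and C2-Br5 breaks. The organic product is a cation with a five-membered ring.

B: What did the forecaster make of the charges?

A: The forecaster reasoned that a neutral molecule giving a cation and an anion in the gas phase would have to pay for those separated charges in the barrier.

B: Did it give the tether any credit?

A: The forecaster argued that the tether would spare the cost of bringing the partners together. The primary carbon and the bromide leaving group should help as well.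

B: And what would count against the reaction?

A: The forecaster judged that the benzyl group and the methylene on the tetrazole ring would slightly reduce the nucleophilicity of N1. The forecaster concluded that these arguments would fix one value for the barrier.

B: What geometry did it picture for the transition state?

A: The forecaster expected a late transition state with considerable ion-pair character. It expected C2-Br5 to be strongly stretched. It reasoned that this character and the short tether would draw N1 in, so that N1-C2 should be reasonably advanced.

B: Now the calculation. What stands behind its numbers?

A: The origin of energies and structures is a neural network potential, OrbMol v2. Numbers mean gas-phase electronic energy, counted from the minimum at the start of the path.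

B: How high is the step?

A: The calculation arrives at a barrier that comes to 28.5 kcal/mol. The blind forecast of 24.0 kcal/mol for the barrier turned out 4.5 kcal/mol too low. The path started from a single starting conformer.

B: And the balance between reactant and products?

A: This step has a reaction energy of -3.7 kcal/mol between the two end minima, with the products together as an ion pair.

B: What do the two changing bonds look like at the transition state?

A: The Wiberg bond orders were taken from GFN2-xTB. The computation shows an N1-C2 bond order of 0.37 at the transition state beside a C2-Br5 bond order of 0.52.

B: Give me the lengths of the breaking bond.

A: The reactant has C2-Br5 at 1.95 Å at the reactant end of the path, and the computed saddle point shows C2-Br5 at 2.52 Å at the transition state. The guess of 2.58 Å for C2-Br5 came out 0.06 Å too long.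

B: And the new bond?

A: The product has an N1-C2 distance of 1.52 Å in the path's last minimum, and the computed saddle point has N1-C2 of length 1.98 Å at the saddle. The forecast of 2.03 Å for N1-C2 turned out 0.05 Å too long. The potential was fitted to ωB97M-V in def2-TZVPD.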